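`C[CH:4](N)[C:1](C)(N)[O:3][C:8](N)=O`

A: Start with what is drawn. C1 bears a methyl group, an amino group and O3, and it is joined to C4. C4 bears a methyl group, an amino group and a hydrogen. O3 links C1 to C8, and C8 carries an amino group and a carbonyl oxygen.

B: And the reaction itself?

A: As drawn it is `C[CH:4](N)[C:1](C)(N)[O:3][C:8](N)=O>>C[C:1](N)=[O:3].C[CH:4](N)[C:8](N)=O`. C4-C8 forms, C4-C1 breaks and C8-O3 breaks, while C1-O3 rises to a double bond. At the transition state the reacting atoms form a ring of four atoms.

B: What would one expect from these groups?

A: The forecaster reasoned that the nitrogen lone pair at C1 would push C4-C1 open. It expected C4-C1 to loosen first, C4-C8 to form next and C8-O3 to break last. The forecaster pictured a path in two stages: a costly stretch, then a rapid collapse.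

B: And the position of the transition state, and the height of the barrier?

A: The forecaster judged the trade of a carbamate and a hemiaminal for two amides to be roughly balanced, so the transition state should lie near the middle of the path. The forecaster thought that a cyclic shift through four atoms would be costly even with amino assistance.

B: Then follow the path. How are energies and bonds reckoned?

A: Barriers are counted from the minimum at the reactant end of the path; unless something else is named they are given in electronic energy, in the gas phase, at B3LYP-D3(BJ)/def2-SVP. Charges are IAO charges and bond orders are Wiberg bond orders in the IAO basis.

B: How do C4-C1, C4-C8 and C8-O3 stand in the middle of the stretch?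

A: At 50% of the stretch of the path in which the bonds change the electronic energy at B3LYP-D3(BJ)/def2-SVP in the gas phase is 71.3 kcal/mol above the minimum at the reactant end of the path, with C4-C8 at 2.31 Å (bond order 0.16), C4-C1 at 2.44 Å (0.40), C8-O3 at 1.42 Å (0.84).

B: Where does the transition state lie?

A: The transition state lies at 64% of the stretch of the path in which the bonds change. On its position, the blind forecast that the transition state would be central holds: judged by how far the bond changes have come at the transition state, 55% on average (under 40% early, over 60% late), the transition state is central; the per cent of the stretch says where it lies on the way, which is another measure.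

B: How high is it?

A: The calculation gives a barrier of 83.7 kcal/mol in electronic energy above the minimum at the reactant end of the path at ωB97M-V/def2-TZVP//B3LYP-D3(BJ)/def2-SVP in the gas phase. The path itself has a barrier of 78.6 kcal/mol in electronic energy above the minimum at the reactant end of the path at B3LYP-D3(BJ)/def2-SVP in the gas phase. The blind forecast of 39.0 kcal/mol for the barrier in electronic energy above the minimum at the reactant end of the path at B3LYP-D3(BJ)/def2-SVP in the gas phase came out 39.6 kcal/mol too low.

B: Do the bonds change together or one after the other?

A: Along the path C4-C8 and C8-O3 change together, and along the path C8-O3 lags behind C4-C1. The blind forecast that the path would run in two stages does not hold: along the path the bonds change in one stage. As to sequence, the forecast that C4-C1 would change before C4-C8 along the path has the numbers leaning in its favour: they put C4-C1 ahead, though not by enough on every measure for a firm call.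

B: And what do C4-C8 and C8-O3 look like beyond the summit?

A: At 74% of the stretch of the path in which the bonds change the electronic energy at B3LYP-D3(BJ)/def2-SVP in the gas phase is 73.9 kcal/mol above the minimum at the reactant end of the path, with C4-C8 at 1.97 Å (bond order 0.62), C4-C1 at 2.67 Å (0.05), C8-O3 at 1.67 Å (0.47). The point at 74% of that stretch is not the path's end: its energy stands 86.7 kcal/mol above the minimum at the product end of the path. The step as a whole has a reaction energy in electronic energy between the minima at the two ends of the path at B3LYP-D3(BJ)/def2-SVP in the gas phase that comes to -12.8 kcal/mol.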